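`COC(=O)[N-:4][N+:5](C)=[CH2:2].Cl[C:6]#[CH:1]>>COC(=O)[N:4]1[N:5](C)[CH2:2][CH:1]=[C:6]1Cl`

`CCC(=O)[N-:4][N+:5](C)=[CH2:2].Cl[C:6]#[CH:1]>>CCC(=O)[N:4]1[N:5](C)[CH2:2][CH:1]=[C:6]1Cl`

One class holds both reactions shown: taken from left to right as drawn, either one is a 1,3-dipolar cycloaddition of an azomethine imine to an alkyne.

Both the methoxy member and the ethyl member take the same alkyne on the left-hand side, with chlorine on C6 and hydrogen on C1, and both build the same ring from it. The other molecule on the left is an open chain of C2, N5 and N4: a methylene end C2 joined by a double bond to N5, which carries a methyl group and a formal plus charge, and N4 with a formal minus charge and an acyl group. On the right-hand side stands one uncharged molecule, a five-membered ring of N4, N5, C2, C1 and C6. Two bonds form: C2-C1 and N4-C6. No pair of atoms bonded on the left is unbonded on the right. C2-N5 drops to a single bond, and C1-C6, triple on the left, is a double bond on the right. The one group that changes stands on the carbonyl carbon: methoxy in the methoxy member, ethyl in the ethyl member. That carbonyl carbon is bonded to N4 on both sides. So the changed group stands further off, on an atom next to N4 and on no atom whose bonds change.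

For both members the reaction energy is taken between the separate, relaxed molecules of the two sides, right-hand side less left-hand side; the structures of reactants and products were optimised once, in the gas phase, and both media use them; the level B3LYP-D3(BJ)/def2-SVP and electronic energy are common to the four reaction energies; two reaction energies within 1.0 kcal/mol of each other are too close to call; otherwise the more negative one is named as the lower.

In the gas phase the methoxy member shows a reaction energy of -69.6 kcal/mol, the ethyl member one of -66.1 kcal/mol, so that the methoxy member lies 3.5 kcal/mol lower.

The methoxy member has a reaction energy of -66.9 kcal/mol in a conductor-like polarizable continuum model of toluene, the ethyl member one of -64.3 kcal/mol; the two differ by 2.6 kcal/mol, with the methoxy member the lower.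

Run the ethyl member's reaction forwards and the methoxy member's backwards, on paper: the energy of that exchange is the ethyl member's reaction energy less the methoxy member's.

As the medium changes, the methoxy member's reaction energy shifts by +2.7 kcal/mol, the ethyl member's by +1.8 kcal/mol; the difference was +3.5 kcal/mol and becomes +2.6 kcal/mol: a change of 0.9 kcal/mol.

In this class, where 79 pairs of 92 reactions are counted, the median shift of a reaction energy is 2.9 kcal/mol in size, the median change of a difference 0.4 kcal/mol; eight in ten differences change by 1.0 kcal/mol or less; a lower member can be named in the gas phase in 55 pairs: in the conductor-like model of toluene the same member is lower in 54, the other in none, and the call is too close in 1; this pair was itself counted.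

If a further pair from the class is to be judged, estimate the difference in the conductor-like model of toluene by the one in the gas phase; eight times out of ten the two lie within 1.0 kcal/mol; of the 55 ranked pairs the ranking survives in 54; single reaction energies are shifted at least twice as much, 2.9 kcal/mol against 0.4 kcal/mol in the median; the 1.0 kcal/mol reflects how the differences scatter, not how accurate the continuum model is.

For this pair the rule is off by 0.9 kcal/mol, a miss within the 1.0 kcal/mol that covers eight pairs in ten; in the gas phase as in the conductor-like model of toluene, the lower reaction energy belongs to the methoxy member.

How often such an estimate holds was counted on some computed cases of the class; for further cases it may hold less often.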